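Both reactions join a substituted diene and the aldehyde `O=CC(F)F` through the same two new bonds, drawn here for the bromo member: `Br[C:8]([CH:7]=[CH2:1])=[CH2:3].FC(F)[CH:6]=[O:2]>>FC(F)[C@@H:6]1[CH2:1][CH:7]=[C:8](Br)[CH2:3][O:2]1`. C6 carries the difluoromethyl group and a double bond to O2; C1 and C3 are the two ends of the diene, and C7 and C8 are its inner carbons. The bromine stands on C8, an inner carbon that takes on no new bond and is bonded directly to C3, the end that receives O2. The second member, `CN(C)C(=O)[C:8]([CH:7]=[CH2:1])=[CH2:3].FC(F)[CH:6]=[O:2]>>CN(C)C(=O)[C:8]1=[CH:7][CH2:1][C@H:6](C(F)F)[O:2][CH2:3]1`, has the dimethylcarbamoyl group on C8 in place of the bromine, and its carbonyl carbon is the atom attached to C8. In both, C1-C6 and C3-O2 form, closing a six-membered ring; C7-C8 rises to a double bond, and C1-C7, C8-C3 and C6-O2 each drop to a single bond.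

The forecaster reasoned that the difluoromethyl group would make the aldehyde strongly electron-poor, and that the cycloaddition would therefore depend mainly on electron density on the diene. Anything draining that density should raise the barrier, and anything leaving the diene comparatively rich should lower it. The forecaster thought that bromine would withdraw weakly and give some density back, and that the bromo diene would stay close to an unperturbed one. The amide carbonyl was thought to pull density out of the diene, which would be the wrong direction for an electron-poor partner. The forecaster expected the amide nitrogen to soften this withdrawal, and it reasoned that a partial match of polarities at C3 and O2 would make up for part of the drop in density. The forecaster concluded that the bromo member would have the lower barrier, and that the gap between the two would be small.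

Unless something else is named, barriers are counted from the separated molecules and given in electronic energy, in the gas phase, at ωB97M-V/def2-TZVP//B3LYP-D3(BJ)/def2-SVP. On the direction of the effect, the blind forecast that the bromo member would have the lower barrier does not hold: the barrier in electronic energy above the separated molecules at ωB97M-V/def2-TZVP//B3LYP-D3(BJ)/def2-SVP in the gas phase for the bromo member, 20.8 kcal/mol, is higher than that for the dimethylcarbamoyl member, 15.2 kcal/mol. The blind forecast of 1.5 kcal/mol for the gap by which the bromo member would lie below the other, both barriers taken in electronic energy above the separated molecules at ωB97M-V/def2-TZVP//B3LYP-D3(BJ)/def2-SVP in the gas phase, came out 7.1 kcal/mol too large. Set side by side, the barrier in electronic energy above the separated molecules at ωB97M-V/def2-TZVP//B3LYP-D3(BJ)/def2-SVP in the gas phase of the dimethylcarbamoyl member lies 5.6 kcal/mol below that of the bromo member.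

The group that was changed stands next to C3, and the bonds to look at are C3-O2 and C1-C6. By bond order is meant the Wiberg bond order in the IAO basis, at B3LYP-D3(BJ)/def2-SVP. For the progress of these bonds, the two members are about the same in the mean share of their change in bond order that the two forming bonds have made, the share of its change in bond order that C1-C6 has made and the share of its change in bond order that C3-O2 has made, all at the transition state. As for the place on the path, the transition state is early in both members. Within the dimethylcarbamoyl member, C1-C6 is further along than C3-O2 at the transition state of the dimethylcarbamoyl member. The evenness of the two bonds' progress is measured by the synchronicity, and the synchronicity at the transition state of the dimethylcarbamoyl member, 0.76, is smaller than that at the transition state of the bromo member, 0.85. At the end of the step, with the ring closed, the reaction energy in electronic energy between the separate, relaxed molecules of the two sides at ωB97M-V/def2-TZVP//B3LYP-D3(BJ)/def2-SVP in the gas phase for the bromo member, -34.6 kcal/mol, is higher than that for the dimethylcarbamoyl member, -35.7 kcal/mol. A second pair of barriers closes the comparison: the barrier in electronic energy above the separated molecules at B3LYP-D3(BJ)/def2-SVP in the gas phase for the bromo member, 14.8 kcal/mol, is higher than that for the dimethylcarbamoyl member, 6.8 kcal/mol.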